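Start with the groups on the reacting atoms in `N#[C:3]/[C:6](N)=[C:2](/N)[C:1](=O)O>>N#[C:3][C:1](=O)O.N[C:6]#[C:2]N`: a double bond joins C2 and C6, and each of those two carbons carries an amino group. Its class: steps of two public data sets, computed anew, in which bonds between the same elements form, break and change their order in the same pattern.

What else stands on that double bond? C6 also carries a cyano group through C3, and C2 also carries a carboxylic acid group through C1, so neither alkene carbon bears a hydrogen. As drawn, C3 and C1 stand on the same side of the double bond, with the two amino groups on the other side.

What has to change? Compare the two sides of the reaction atom by atom. C3 starts on C6 and ends on C1, so C1-C3 forms and C6-C3 breaks. C1 starts on C2 and ends apart from it, so C1-C2 breaks. C2-C6 rises to a triple bond. How many bonds is that? One forms, two break, and one changes its order, all in the same step. At the saddle point, C1, C2, C6 and C3 make up a ring of four atoms.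

And what stays untouched? The cyano group keeps its carbon-nitrogen triple bond, the acid group keeps both its oxygens on C1, and each amino group stays on its carbon.

Where does that leave you? You get two molecules. In `N#[C:3][C:1](=O)O`, C1 now bears the cyano group through C3. The other molecule, `N[C:6]#[C:2]N`, is an alkyne with an amino group on each of C2 and C6.

Electronic energies in the gas phase, barriers from the minimum at the reactant end of the path; both levels on geometries from B3LYP-D3(BJ)/def2-SVP. Between M06-2X/def2-TZVP and ωB97M-V/def2-TZVP this step's barrier moves by -3.1 kcal/mol: from 95.4 kcal/mol to 92.3 kcal/mol. Among the 64 steps of its class computed alike the median move is -0.1 kcal/mol; between -2.3 kcal/mol and +1.7 kcal/mol lie eight of ten: this step lies under the lower end of that span. A small median move, -0.1 kcal/mol: what counts on a next step of this class computed alike is the allowance, 2.2 kcal/mol around the barrier at M06-2X/def2-TZVP with the median added: it held in eight of ten or more of these steps. This step's own sum, 95.3 kcal/mol, misses its barrier at ωB97M-V/def2-TZVP by 3.0 kcal/mol: more than the allowance; without the median added the miss is 3.1 kcal/mol; this step is itself among the 64 steps counted.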